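Start with the groups on the reacting atoms of this step, as drawn: `[H]/N=[C:7](/N)[C:4](=C)/[N:8]=[N:1]/C>>[H]/N=[C:7](/N)[N:1](C)[N:8]=[C:4]=C`. The steps of its class are taken from two public data sets and computed anew: those in which the same pattern of bonds between the same elements forms, breaks and changes in order.

What do you see on the left? C7 is the carbon of an amidine group: it carries a doubly bonded imine nitrogen with its hydrogen, and it carries an amino group. Its third bond runs to C4. And what sits on C4? A methylene end, held by a carbon-carbon double bond, and N8 on its remaining bond. N8 is double-bonded to N1, and N1 bears a methyl group. The reactant is therefore an open chain with an azo unit, capped by the methyl group at one end and joined through C4 to the amidine group at the other. It has no ring and no formal charge.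

Which bonds have to change? Set the two sides next to each other. C7-C4 breaks, and C7-N1 is the new bond. C4-N8 rises to a double bond, and N8-N1 drops to a single bond. All of this belongs to one step. How far does the amidine group shift? C4 and N1 have N8 between them, so the group crosses a chain of three atoms. At the saddle point, C7, C4, N8 and N1 form a ring of four atoms.

And what is new in the product? N1 now bears three single bonds: to the methyl group, to C7 and to N8. C4 now bears two double bonds, one to N8 and one to the methylene end, which gives a cumulated chain. No hydrogen changes its atom anywhere in the step.

Gas phase, electronic energies, barriers from the minimum at the reactant end of the path; the geometries come from B3LYP-D3(BJ)/def2-SVP. Between B3LYP/def2-SVP and B3LYP-D3(BJ)/def2-SVP this step's barrier moves by -0.2 kcal/mol: from 66.2 kcal/mol to 66.0 kcal/mol. For that change the class's median is -0.5 kcal/mol over 30 steps computed alike; eight of ten lie between -1.1 kcal/mol and +0.3 kcal/mol; this step lies inside that span. Between B3LYP/def2-SVP and B3LYP-D3(BJ)/def2-SVP the class's median move is small, -0.5 kcal/mol: on a next step of this class computed alike it is the allowance that counts: 0.8 kcal/mol around the barrier at B3LYP/def2-SVP with the median added, as in eight of ten or more of these steps. For this step too the sum came within the allowance: 65.7 kcal/mol, 0.3 kcal/mol from its barrier at B3LYP-D3(BJ)/def2-SVP; with nothing added the two barriers lie 0.2 kcal/mol apart; this step is one of the 30 steps counted.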